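`C[N:3]=[N+:1]=[N-:9].c1ccc(C[C:5]#[CH:4])nc1`

Two bonds to make, N3-C4 and N9-C5, and the drawing marks none to break outright: `C[N:3]=[N+:1]=[N-:9].c1ccc(C[C:5]#[CH:4])nc1>>C[n:3]1[n:1][n:9][c:5](Cc2ccccn2)[cH:4]1`. The azide `C[N:3]=[N+:1]=[N-:9]` is a chain of three nitrogens, N3, N1 and N9, with the methyl group on N3 and formal charges on N1 and N9. The alkyne `[CH:4]#[C:5]Cc1ccccn1` has its triple bond between C4 and C5. C4 is the terminal carbon and keeps its hydrogen, while C5 carries the methylene group. That methylene group hangs on a six-membered ring holding one nitrogen. In the product `C[n:3]1[cH:4][c:5](Cc2ccccn2)[n:9][n:1]1` the two molecules have closed up into a new five-membered ring. The methyl group stays on N3, next to C4, and the methylene group stays on C5, next to N9.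

As drawn, from left to right, this step is a 1,3-dipolar cycloaddition of an azide to an alkyne.

What I want to pin down here is one saddle point and what gets called its barrier. How high does it stand above the separated molecules? Which kind of energy is that, at which level, in which medium? If the geometries stay put and only the level changes, how far does the number move? And where does the step end?

Convention before any number: what follows is electronic energy at ωB97M-V/def2-TZVP on geometries from B3LYP-D3(BJ)/def2-SVP in the gas phase, with each barrier counted from the separated molecules, wherever nothing else is named. For this saddle point the calculation lands on a barrier of 20.4 kcal/mol above the separated molecules, in electronic energy at ωB97M-V/def2-TZVP//B3LYP-D3(BJ)/def2-SVP in the gas phase.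

Same structures now, other levels. Nothing about the geometries changes here, only the energy evaluated on them. Side by side, the barrier in electronic energy above the separated molecules in the gas phase, always with the saddle point and the minima on both sides as optimised at B3LYP-D3(BJ)/def2-SVP, comes to 14.9 kcal/mol at B3LYP-D3(BJ)/def2-SVP, 19.0 kcal/mol at B3LYP/6-31G(d), 20.3 kcal/mol at M06-2X/6-311+G(d,p), 20.4 kcal/mol at ωB97X-D/6-311+G(d,p) and 20.4 kcal/mol at ωB97M-V/def2-TZVP. Any barrier I copy down for this step gets its level written beside it.

The reference for the next three gaps is the level the geometries came from. For the first of them, with B3LYP-D3(BJ)/def2-SVP as the reference, B3LYP/6-31G(d)//B3LYP-D3(BJ)/def2-SVP gives a barrier, counted from the separated molecules, that is 4.1 kcal/mol higher, in electronic energy in the gas phase. For the second, with B3LYP-D3(BJ)/def2-SVP as the reference, M06-2X/6-311+G(d,p)//B3LYP-D3(BJ)/def2-SVP gives a barrier, counted from the separated molecules, that is 5.4 kcal/mol higher, in electronic energy in the gas phase. And for the third, with B3LYP-D3(BJ)/def2-SVP as the reference, ωB97X-D/6-311+G(d,p)//B3LYP-D3(BJ)/def2-SVP gives a barrier, counted from the separated molecules, that is 5.5 kcal/mol higher, in electronic energy in the gas phase.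

Now the far end of the path, the minimum with the new ring closed. The step shows a reaction energy of -71.6 kcal/mol between the minima at the two ends of the path, in electronic energy at B3LYP-D3(BJ)/def2-SVP in the gas phase. The path ends with a reaction energy of -72.7 kcal/mol between the minima at the two ends of the path, in electronic energy at ωB97M-V/def2-TZVP//B3LYP-D3(BJ)/def2-SVP in the gas phase.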